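Which bonds are made and broken in `C[C@@H:7]1[CH2:1][C:2]([N+](=O)[O-])=[N:4]1>>C/[CH:7]=[N:4]\[C:2]([N+](=O)[O-])=[CH2:1]`, and what barrier does the calculation give for this step? The step drawn here, read from left to right, is a four-electron ring opening of a 1-azetine. C1-C7 is the one bond that breaks, and no bond forms between atoms that stand apart in the reactant. What is made is made on bonds already present: C1-C2 rises to a double bond and N4-C7 rises to a double bond, while C2-N4 drops to a single bond. The reactant is a neutral four-membered ring of C1, C2, N4 and C7. Reading round the ring, C7 is bonded to N4 and to C1, C1 to C2, and C2 back to N4 by the double bond of the ring. C1 is a methylene carbon that carries two hydrogens and no substituent. C2 carries the nitro group, drawn with a positive nitrogen and a negative oxygen, and it has no hydrogen. N4 carries no substituent. C7 carries one hydrogen and a methyl group, and it is the one stereocentre of the reactant, drawn with a defined configuration. The nitro group and the methyl group therefore stand on the two ring carbons that share N4 and C1 as neighbours. The product is an open chain with a double bond at each end: C1 is now a terminal methylene, and C7 is a doubly bonded carbon that is no stereocentre. The new N4-C7 double bond is drawn with the methyl group and C2 on the same side. Barriers from the reactant at its lowest located minimum, in electronic energy, in the gas phase, on geometries optimised at B3LYP-D3(BJ)/def2-SVP. This step's barrier is 36.9 kcal/mol at B3LYP-D3(BJ)/def2-SVP and 35.8 kcal/mol at B3LYP-D3(BJ)/def2-TZVP: it moves by -1.1 kcal/mol. For that change the class's median is -1.3 kcal/mol over 328 steps computed alike; eight of ten lie between -1.7 kcal/mol and -0.7 kcal/mol; this step lies inside that span. A next step of this class computed alike: its barrier at B3LYP-D3(BJ)/def2-SVP plus the class's median, give or take 0.6 kcal/mol, is what to expect at B3LYP-D3(BJ)/def2-TZVP: it held in eight of ten or more of these steps. On this step itself 36.9 kcal/mol with the median added gives 35.6 kcal/mol, 0.2 kcal/mol from the 35.8 kcal/mol at B3LYP-D3(BJ)/def2-TZVP: within that allowance.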